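Here is the step from our coupling, as drawn: `[Pd+:3](<-[P:4](c1ccccc1)(C)C)([c:2]1cc(cc2ccn(c12)CC1CC1)-c1c(c2n(c(CC(F)(F)F)cn2)cc1)C#N)<-[OH:1][B-:6]([c:5]1ccc(F)cc1)(O)O>>[Pd:3](<-[P:4](C)(C)c1ccccc1)(<-[OH:1][B:6](O)O)([c:5]1ccc(cc1)F)[c:2]1cc(-c2ccn3c(ncc3CC(F)(F)F)c2C#N)cc2ccn(c12)CC1CC1`. The neural network potential OrbMol v2 gave the energies and structures. Walk in from the fluorine at the para position of the aryl ring to C5, the ring carbon on B6. B6 carries two hydroxyl groups as well as O1, itself a hydroxyl oxygen, and O1 gives both electrons to Pd3. The drawing leaves it out, but C5 bridges B6 and Pd3 from the start. Pd3 carries dimethylphenylphosphine through P4, and C2, a ring carbon of an indole, also sits on the metal. That indole has a cyclopropylmethyl group on its nitrogen and also bears a fused bicycle holding a nitrile and a trifluoroethyl group. The change drawn is a transmetalation from boron to palladium. Pd3-C5 forms and C5-B6 breaks.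

The forecaster took Pd3 for a square-planar cation, with the strong aryl donor C2 opposite the weak oxygen donor O1, and P4 opposite the vacant site that C5 already touched. The forecaster judged the four-membered ring through Pd3, O1, B6 and C5 to be preorganised, with the hydroxyl bridge staying in place and C5 sliding from boron onto palladium as the main motion. Charge, the forecaster reasoned, flowed readily from the C5-B6 bond of an electron-rich tetrahedral boronate to a cationic metal, and the para fluorine took little from the nucleophilicity of C5. Ring strain and the cost of placing an aryl opposite the phosphine still left a real but modest barrier in that reckoning. Neutralising a separated charge pair in the gas phase looked like a strong driving force, helped by boron relaxing to a planar neutral centre with oxygen donation and by a full metal-carbon bond, and set against a weaker donor at O1 and two aryls turned cis, the balance still pointed to clear exothermicity. At the transition state the forecaster pictured C5 bridging both centres, with the forming bond not far above its final length and the breaking bond stretched, an early-to-middle saddle.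

Now to what the calculation found. The potential imitates ωB97M-V with def2-TZVPD. At the saddle point C5 stands opposite P4, and O1 opposite C2. Pd3-C5 goes from 2.33 Å through 2.13 Å in the transition state to 2.05 Å. On the forming bond at the transition state the forecaster offered 2.25 Å, which is 0.12 Å too long. C5-B6 is 1.65 Å before the step and 2.02 Å at the saddle point. For the breaking bond at the saddle point the forecast was 1.82 Å, 0.20 Å too short. Before the step the angle Pd3-C5-B6 is 84°, at the saddle point 77°. Three further readings follow boron, its oxygens and phosphorus. B6-O1 comes to 1.48 Å in the transition structure, against 1.56 Å before the step and 1.40 Å after the step, and the sum of the three oxygen-boron-oxygen angles at B6 reads 343° at the saddle, against 329° before the step and 360° after the step. Pd3-P4 is 2.30 Å at the transition state, against 2.24 Å before the step and 2.37 Å after the step.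

Read the energies next. The measure is gas-phase electronic energy, from the starting minimum, unless noted. The step takes a climb of 12.7 kcal/mol in electronic energy to the saddle point. The path started from a single initial conformer. The guess for the barrier in electronic energy, 10.0 kcal/mol, proved 2.7 kcal/mol too low. Thermal terms give 12.1 kcal/mol as the free energy of activation at 298 K (Grimme's treatment of low modes). The end lies 5.4 kcal/mol below the start in electronic energy. The free energy of the step at 298 K comes to -6.1 kcal/mol. The guess for the end minus the start in electronic energy, -18.0 kcal/mol, ended up 12.6 kcal/mol too low. That leaves 18.1 kcal/mol in electronic energy for the reverse step. The other steps of the cycle were not calculated.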